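Let us begin with what we can read off the drawing of `O=[C:2]1[CH2:8]/[C:3](=C\c2ccncc2)[O:4]1`. The ring has four atoms, three carbons and one oxygen. C2 is the carbonyl carbon and carries the oxygen outside the ring. C8 is a plain methylene group that links C2 to C3. C3 carries the exocyclic double bond, and the far carbon of that double bond bears the pyridine ring. O4 joins C3 back to C2, and with that we have a lactone with an alkylidene group beside the ring oxygen.

Now we draw the fork. Each path breaks two of the four ring bonds, and the two pairs have no bond in common. One way is `O=[C:2]1[CH2:8]/[C:3](=C\c2ccncc2)[O:4]1>>O=[C:2]=[CH2:8].C(c1ccncc1)=[C:3]=[O:4]`: C8-C3 breaks and C2-O4 breaks, which frees the parent ketene and a pyridyl ketene. The other way is `O=[C:2]1[CH2:8]/[C:3](=C\c2ccncc2)[O:4]1>>O=[C:2]=[O:4].C(c1ccncc1)=[C:3]=[CH2:8]`: C8-C2 breaks and O4-C3 breaks, which frees carbon dioxide and an allene. On both paths the pyridine ring stays on the exocyclic carbon, and we can leave it out of the bookkeeping of broken bonds.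

What would one expect from these drawings alone? The forecaster reasoned that carbon dioxide would be a deeply stabilised fragment and that the allene would gain from conjugation with the pyridine ring. It argued that the ketene path would yield two cumulenes of only modest stability and would have to break the strong acyl carbon-oxygen bond. The forecaster expected that the loss of carbon dioxide would have the lower barrier, and it guessed the size of the gap as well.

Energies are given in electronic energy at ωB97M-V/def2-TZVP//B3LYP-D3(BJ)/def2-SVP in the gas phase, unless something else is named, and a barrier is counted from the reactant at its lowest located minimum. The blind forecast that the loss of carbon dioxide path would have the lower barrier does not hold: the barrier in electronic energy above the reactant at its lowest located minimum at ωB97M-V/def2-TZVP//B3LYP-D3(BJ)/def2-SVP in the gas phase on the loss of a ketene path, 48.3 kcal/mol, is lower than that on the loss of carbon dioxide path, 52.9 kcal/mol. As to the size of the gap, the blind forecast of 12.0 kcal/mol for the gap by which the loss of carbon dioxide path would lie below the other, both barriers taken in electronic energy above the reactant at its lowest located minimum at ωB97M-V/def2-TZVP//B3LYP-D3(BJ)/def2-SVP in the gas phase, came out 16.6 kcal/mol too large. The loss of a ketene path is favoured over the loss of carbon dioxide path, of the paths computed. Setting the two saddle points against each other, the barrier in electronic energy above the reactant at its lowest located minimum at ωB97M-V/def2-TZVP//B3LYP-D3(BJ)/def2-SVP in the gas phase of the loss of a ketene path lies 4.6 kcal/mol below that of the loss of carbon dioxide path. For a second reading of the same pair, the barrier in electronic energy above the reactant at its lowest located minimum at B3LYP-D3(BJ)/def2-SVP in the gas phase on the loss of a ketene path, 47.5 kcal/mol, is lower than that on the loss of carbon dioxide path, 49.8 kcal/mol.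

Now we look at the two sides of each equation. The reaction energy in electronic energy between the separate, relaxed molecules of the two sides at ωB97M-V/def2-TZVP//B3LYP-D3(BJ)/def2-SVP in the gas phase on the loss of a ketene path, 26.7 kcal/mol, is higher than that on the loss of carbon dioxide path, 0.2 kcal/mol.

Next we go to the saddle points themselves, and here by bond order is meant the Wiberg bond order in the IAO basis, by charge the IAO charge, at B3LYP-D3(BJ)/def2-SVP. How far along is each one? On average the two breaking bonds stand at 62% of their change in bond order at the transition state of the loss of carbon dioxide path, and O4-C3 is further along than C8-C2 at the transition state of the loss of carbon dioxide path. The transition state of the loss of carbon dioxide path is late. Turning to the other path, on average the two breaking bonds stand at 56% of their change in bond order at the transition state of the loss of a ketene path. At the transition state of the loss of a ketene path, C2-O4 is further along than C8-C3, and the transition state of the loss of a ketene path is central.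

How evenly do the two bonds of each pair move? The synchronicity at the transition state of the loss of carbon dioxide path, 0.75, is larger than that at the transition state of the loss of a ketene path, 0.49.

Let us write the charges on the ring atoms on the board. The charge on C3 at the transition state of the loss of a ketene path, 0.30 e, is more positive than that at the transition state of the loss of carbon dioxide path, 0.23 e, and the charge on O4 at the transition state of the loss of carbon dioxide path, -0.49 e, is more positive than that at the transition state of the loss of a ketene path, -0.52 e. For the methylene carbon, the charge on C8 at the transition state of the loss of a ketene path, -0.35 e, is more positive than that at the transition state of the loss of carbon dioxide path, -0.41 e.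

Does the barrier go along with the charge on C8 at the transition state?

In this pair the lower barrier in electronic energy above the reactant at its lowest located minimum at ωB97M-V/def2-TZVP//B3LYP-D3(BJ)/def2-SVP in the gas phase goes with the less negative charge on C8 at the transition state.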